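`CC(=O)C[N+:5]([B-:9](F)(F)[CH2:7][CH:3]=[CH2:2])=[CH2:4]`

Reading the drawing as a bench chemist, I start at boron. B9 carries two fluorines and the methylene C7, and C7 is joined to C3, which is double-bonded to the end carbon C2. B9 is also bonded to N5, which holds the methylene end C4 by a double bond and carries a further methylene joined to a ketone carbonyl. The formal charges sit on this pair, plus on N5 and minus on B9. The step as drawn is `CC(=O)C[N+:5]([B-:9](F)(F)[CH2:7][CH:3]=[CH2:2])=[CH2:4]>>CC(=O)C[N:5]([B:9](F)F)[CH2:4][CH2:2][CH:3]=[CH2:7]`.

The step drawn here, read from left to right, is a transfer of the allyl group from boron to the imine carbon within the adduct of an allylborane with an imine, over a ring of six, giving an aminoborane.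

Comparing the two sides of the drawing, C2-C4 forms and C7-B9 breaks. C3-C7 rises to a double bond, C2-C3 drops to a single bond, and N5-C4 drops to a single bond. The product carries no formal charges, and the ketone arm is drawn alike on both sides. This leaves some open questions for the bench chemist. How long are the two reacting bonds at the saddle point, how far has each come, and how high is the climb?

In the calculation, the six reacting atoms form a chair ring at the saddle point, with lengths of 2.10 Å for C2-C4 and 1.79 Å for C7-B9 at the transition state. For scale, the path has C7-B9 at 1.64 Å at the reactant end of the path and C2-C4 at 1.54 Å at the product end of the path.

Now for how far each bond has come. The charges are IAO charges and the bond orders are of Wiberg's kind, in the IAO basis, at B3LYP-D3(BJ)/def2-SVP. The optimised structure has a bond order of 0.43 for C2-C4 at the transition state and a bond order of 0.61 for C7-B9. C2-C4 stands at 40% of its change in bond order, and C7-B9 stands at 27% of its change in bond order. Around the ring, the same structure has a bond order of 1.29 for C3-C7, a bond order of 1.41 for N5-C4 and a bond order of 0.85 for B9-N5.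

Where does this put the saddle point between reactant and product? The saddle point is early, and along the path the bonds change in one stage.

Which motion carries the molecule over the top? The saddle point has a single imaginary frequency of 336i cm-1, and of the stretching of the two forming and breaking bonds in the imaginary mode, C2-C4 makes up 81%.

Now for the climb itself. For the energies, what follows is electronic energy at ωB97M-V/def2-TZVP on geometries from B3LYP-D3(BJ)/def2-SVP in the gas phase, with each barrier counted from the reactant at its lowest located minimum, wherever nothing else is named. The calculation gives a barrier of 8.0 kcal/mol at ωB97M-V/def2-TZVP//B3LYP-D3(BJ)/def2-SVP in the gas phase, in electronic energy, above the reactant at its lowest located minimum.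

Where does the step end? The path finishes at the aminoborane with a reaction energy of -25.3 kcal/mol at ωB97M-V/def2-TZVP//B3LYP-D3(BJ)/def2-SVP in the gas phase, in electronic energy, between the reactant and the product, each at its lowest located minimum.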